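Study notes, straight off the drawing: in `[H]/[N:1]=[CH:4]/N.O[CH2:7][CH3:5]>>O[CH:7]=[CH2:5].N[CH2:4][NH2:1]` an amino group sits on C4 and a hydroxyl group on C7, right next to the methyl carbon C5. The class of this step gathers steps that start from two molecules, drawn from a public data set and recomputed at one level, in each of which, as here, a carbon-hydrogen bond forms, a hydrogen-nitrogen bond forms, two carbon-hydrogen bonds break, a carbon-carbon single bond becomes a double bond and a carbon-nitrogen double bond becomes a single bond. For the class it counts which bonds change and which of them share an atom, nothing else in the molecules; no member has more than 9 non-hydrogen atoms.

The first partner is formamidine: C4 bears its amino group, one hydrogen and the double bond to N1, and N1 bears one hydrogen. The second partner is ethanol: C7 bears the hydroxyl group, H7 and one further hydrogen, and C5 is a methyl carbon with H5 among its three hydrogens. Both molecules are neutral and neither has a ring. H5 and H7 sit on neighbouring carbons of ethanol, and the two atoms that take them up, C4 and N1, are the two ends of the double bond in formamidine. Two hydrogens change partners in the same step: C7-H7 breaks and C4-H7 forms, while C5-H5 breaks and N1-H5 forms. At the saddle point the reacting atoms form a ring of six atoms: C4, H7, C7, C5, H5 and N1. C7-C5 rises to a double bond, which turns ethanol into vinyl alcohol, with the hydroxyl group on a doubly bonded carbon. C4-N1 drops to a single bond, which turns formamidine into methanediamine: C4 now bears two amino groups and two hydrogens.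

In this class two molecules meet at the saddle point; level, geometries and harmonic frequencies: B3LYP-D3(BJ)/def2-SVP; ideal gases, 298.15 K, 1 atm each; barriers count from the separated molecules. Three terms lead from the electronic barrier to the free energy of activation: zero-point energy, thermal enthalpy, and minus the temperature times the entropy, each as a change. The electronic barrier of this step, 45.8 kcal/mol, becomes 55.7 kcal/mol in free energy: the correction amounts to +9.9 kcal/mol. The entropy term alone comes to +13.7 kcal/mol: at the saddle point two molecules move as one unit, and free motion has turned into vibration. 43 steps of the class are counted: their median correction is +8.6 kcal/mol, and four of five run from +7.4 kcal/mol to +9.4 kcal/mol; this step's correction lies over that range. A margin of 1.2 kcal/mol around the electronic barrier plus 8.6 kcal/mol took in at least four in five of these steps: keep it for a further step. The rule's answer for this step is 54.4 kcal/mol, the calculated barrier 55.7 kcal/mol; they part by 1.3 kcal/mol: outside the margin. On the same geometries the more reliable ωB97M-V/def2-TZVP gives this step an electronic barrier of 56.5 kcal/mol.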